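What barrier does the step `O=C1CC[N+:6](=[CH2:7])[N-:4]1.[CH:1]#[CH:3]>>O=C1CC[N:6]2[CH2:7][CH:1]=[CH:3][N:4]12` face, and what does its transition state look like?

The forecaster reasoned that C7 would be the carbon end of the dipole, N6 its centre and N4 its nitrogen end. As drawn, from left to right, this step is a 1,3-dipolar cycloaddition of an azomethine imine to an alkyne. Partner A is `[CH2:7]=[N+:6]1CCC(=O)[N-:4]1`, which bears N4, N6 and C7, and partner B is `[CH:1]#[CH:3]`, which bears C1 and C3.

Partner A carries a five-membered ring with a carbonyl group next to N4, and C7 sits on N6 as an exocyclic methylene. N6 bears the formal positive charge and N4 the formal negative charge. Two bonds form, C7-C1 and N4-C3. C7-N6 drops to a single bond, and the triple bond C1-C3 ends as a double bond. The product holds a second five-membered ring, fused to the original ring.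

The forecaster reasoned that partner B would bring no strong bias of its own. It reasoned that the dipole would settle how the two new bonds differ. The forecaster judged C7 to be the softer end and mistook it for the more nucleophilic one, with the larger orbital coefficient, though in an azomethine imine the nucleophilic end, with the larger HOMO coefficient, is the terminal nitrogen, N4. It reasoned that the carbonyl group would draw density off N4. The forecaster expected the forming C7-C1 distance to be the shorter of the two at the transition state. For the height of the barrier, the forecaster thought that a reactive dipole locked in its ring would pay little for distortion. It argued that partner B would offer no low-lying orbital, so some barrier should remain. It concluded from the forming distances that the transition state would be central.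

Now the calculation. The path runs in one stage, and its saddle point has a single imaginary frequency of 424i cm-1. The optimised structure there has a C7-C1 distance of 2.21 Å at the transition state. The forecast of 2.20 Å for C7-C1 came out 0.01 Å too short, which counts as a hit. The other new bond comes with an N4-C3 distance of 2.26 Å. The forecast of 2.42 Å for N4-C3 came out 0.16 Å too long. The two bonds finish with a C7-C1 distance of 1.52 Å at the product end of the path and an N4-C3 distance of 1.39 Å.

The energies come next. Energies are given in electronic energy at ωB97M-V/def2-TZVP//B3LYP-D3(BJ)/def2-SVP in the gas phase and a barrier is counted from the complex of the two partners, unless something else is named. The calculation gives a barrier of 14.5 kcal/mol above the complex of the two partners, in electronic energy at ωB97M-V/def2-TZVP//B3LYP-D3(BJ)/def2-SVP in the gas phase. The blind forecast of 13.0 kcal/mol for the barrier in electronic energy above the complex of the two partners at ωB97M-V/def2-TZVP//B3LYP-D3(BJ)/def2-SVP in the gas phase came out 1.5 kcal/mol too low, which counts as a hit. Across the step it arrives at a reaction energy that comes to -54.5 kcal/mol between the minima at the two ends of the path, in electronic energy at ωB97M-V/def2-TZVP//B3LYP-D3(BJ)/def2-SVP in the gas phase. For the frontier orbitals of the two partners, the gap from the HOMO of partner B to the LUMO of partner A at B3LYP-D3(BJ)/def2-SVP, 6.3 eV, is smaller than the gap from the HOMO of partner A to the LUMO of partner B at B3LYP-D3(BJ)/def2-SVP, 7.2 eV.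

What remains is the look of the saddle point. Here by bond order is meant the Wiberg bond order in the IAO basis, by charge the IAO charge, at B3LYP-D3(BJ)/def2-SVP. The structure carries a bond order of 0.33 for C7-C1 at the transition state and a bond order of 0.27 for N4-C3. Beside them stand a bond order of 1.41 for C7-N6 and a bond order of 2.59 for C1-C3. Turning to the motion across the saddle point, C7-C1 makes up 69% of the stretching of the two forming bonds in the imaginary mode, and N4-C3 makes up 31% of the stretching of the two forming bonds in the imaginary mode. Counted as progress, C7-C1 stands at 33% of its change in bond order at the transition state, and N4-C3 stands at 24% of its change in bond order. On average the two forming bonds stand at 28% of their change in bond order. As for the position of the saddle point along the path, the blind forecast that the transition state would be central does not hold: the saddle point is early.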